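`CC[B:8](CC)[CH2:5][C:3](c1ccoc1)=[O:7]`

The boron atom B8 bears two ethyl groups and the methylene carbon C5, and C5 is bonded to the carbonyl carbon C3, whose oxygen is O7. C3 also carries a furan ring, attached through a ring carbon. For the 3-furyl member the reaction as drawn is `CC[B:8](CC)[CH2:5][C:3](c1ccoc1)=[O:7]>>CC[B:8](CC)[O:7][C:3](c1ccoc1)=[CH2:5]`, and for the 2-furyl member it starts from `CC[B:8](CC)[CH2:5][C:3](=[O:7])c1ccco1`. Boron moves from carbon to oxygen: B8-O7 forms and B8-C5 breaks, while C5-C3 rises to a double bond and C3-O7 drops to a single bond. The product carries boron on O7 and a terminal methylene group at C5.

The one change lies in how the ring meets C3. In the 2-furyl member the ring carbon bonded to C3 is also bonded to the ring oxygen; in the 3-furyl member one ring carbon stands between the two. C3 itself is neither the atom that boron leaves nor the atom that boron reaches, yet it is bonded to both, so the varied group stands next to both ends of the shift.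

The forecaster reasoned that a ring pushing electron density into the carbonyl would make O7 more basic and readier to engage boron. It reasoned that the 2-furyl group would be the stronger donor, feeding lone-pair density from its adjacent ring oxygen through the ring into the carbonyl. The 3-furyl group was expected to act like a plain ring and offer less of that push. The forecaster concluded that the 2-furyl member would have the lower barrier, and it guessed a size for the gap.

Unless the sentence names something else, read every energy as electronic energy at ωB97M-V/def2-TZVP on geometries from B3LYP-D3(BJ)/def2-SVP in the gas phase and every barrier as measured from the reactant at its lowest located minimum. The blind forecast that the 2-furyl member would have the lower barrier does not hold: the barrier in electronic energy above the reactant at its lowest located minimum at ωB97M-V/def2-TZVP//B3LYP-D3(BJ)/def2-SVP in the gas phase for the 3-furyl member, 7.6 kcal/mol, is lower than that for the 2-furyl member, 8.9 kcal/mol. As to the size of the gap, the blind forecast of 1.5 kcal/mol for the gap by which the 2-furyl member would lie below the other, both barriers taken in electronic energy above the reactant at its lowest located minimum at ωB97M-V/def2-TZVP//B3LYP-D3(BJ)/def2-SVP in the gas phase, came out 2.8 kcal/mol too large. The barrier in electronic energy above the reactant at its lowest located minimum at ωB97M-V/def2-TZVP//B3LYP-D3(BJ)/def2-SVP in the gas phase of the 2-furyl member lies 1.3 kcal/mol above that of the 3-furyl member.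

Attention now moves to the two transition states, and the bond orders are of Wiberg's kind, in the IAO basis, at B3LYP-D3(BJ)/def2-SVP. The bond to look at is B8-O7, at the oxygen on C3, and then B8-C5. At the transition state of the 3-furyl member, B8-O7 is further along than B8-C5. In the other member, at the transition state of the 2-furyl member, B8-O7 is further along than B8-C5. Setting the two side by side, the two members are about the same in the B8-O7 distance, the B8-C5 distance, the share of its change in bond order that B8-O7 has made and the share of its change in bond order that B8-C5 has made, all at the transition state. On the place of the saddle point along the path, the transition state is central in both members.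

The step ends at the product with the boron on O7, and there the reaction energy in electronic energy between the reactant and the product, each at its lowest located minimum at ωB97M-V/def2-TZVP//B3LYP-D3(BJ)/def2-SVP in the gas phase for the 3-furyl member, -15.8 kcal/mol, and that for the 2-furyl member, -15.3 kcal/mol, are about the same. For a second look at the two barriers, the barrier in electronic energy above the reactant at its lowest located minimum at B3LYP-D3(BJ)/def2-SVP in the gas phase for the 3-furyl member, 8.2 kcal/mol, is lower than that for the 2-furyl member, 9.4 kcal/mol.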